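The forecaster saw structures, the changing bonds, the level and the medium, and it saw no number of the calculation. The step as drawn is `C1[C@@H](c2cnccc2)[N:1](C)C[C@H]1CF.c1([CH2:4][Br:9])ccc(F)cc1>>C[N@@+:1]1([CH2:4]c2ccc(F)cc2)C[C@@H](CF)C[C@H]1c1cccnc1.[Br-:9]`. As drawn, the step is a displacement of halide from an alkyl halide by a tertiary amine.

The substrate has N1 in a five-membered ring, with a methyl group on it and a pyridine ring on the neighbouring ring carbon; a fluoromethyl group stands on another ring carbon. In the fluorobenzyl bromide, C4 joins Br9 to a benzene ring that carries fluorine in the para position. N1-C4 forms and C4-Br9 breaks. In the product N1 carries four carbons and a positive charge, and Br9 is a bromide anion.

What would set the barrier? The forecaster reasoned that a neutral amine attacking a neutral bromide would create charge, with only the attraction inside the nascent ion pair to pay for it. That should push the barrier up. The forecaster thought the benzylic carbon and the bromide leaving group would help. A fairly basic N1 should help as well. The groups around N1 should work the other way. The pyridyl and fluoromethyl groups should also make N1 slightly less nucleophilic. Some attraction between the two partners would have to be given up for a collinear approach. The forecaster expected a barrier somewhat above that of a tertiary amine with less around its nitrogen. And the lengths? The forecaster expected C4-Br9 to be strongly stretched at the saddle point, with considerable ionic character. It expected N1-C4 to stay longer than its final value. The forecaster assumed that benzylic transition states would tend to be open and that the groups at N1 would hold the amine back.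

The height has to be known first. Energies and structures were taken from a neural network potential, OrbMol v2. The scale is gas-phase electronic energy, from the complex of both partners, unless noted. How high is the step, then? The computation gives a barrier of 27.3 kcal/mol. The blind forecast of 20.0 kcal/mol for the barrier lies 7.3 kcal/mol under the calculated value. The path was traced from one starting conformer.

How much of each bond is present at the transition state? Charges and Wiberg bond orders were taken from GFN2-xTB. The structure there has a bond order of 0.36 for N1-C4 at the saddle and a bond order of 0.44 for C4-Br9.

Which lengths belong to the leaving bromide? The optimised structures have a C4-Br9 separation of 1.96 Å at the path's start and C4-Br9 measuring 2.59 Å in the transition structure. The forecast of 2.52 Å for C4-Br9 is 0.07 Å shorter than the calculated value. The nitrogen side comes next, with N1-C4 at 1.53 Å at the end of the path and N1-C4 measuring 1.97 Å in the transition structure. The guess of 2.12 Å for N1-C4 is 0.15 Å longer than the calculated value. The potential approximates ωB97M-V in def2-TZVPD.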